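Bonds to track in `CCC[C:4](=[O:6])[N-:8][N+:5]#[C:3]c1ccccc1>>CCC[c:4]1[o:6][c:3](-c2ccccc2)[n:5][n:8]1`: C3-O6 is the new bond, and it is the one bond that forms as drawn. Nothing breaks outright. C4-O6 drops to a single bond, N8-C4 gains double-bond character, and C3-N5 goes from drawn triple to drawn double.

Reading the left side: C4 carries the propyl chain and O6, C3 carries the phenyl ring, and the open chain runs O6, C4, N8, N5, C3, with the formal minus on N8 and the formal plus on N5. O6 and C3 stand at the two ends of that chain, so joining them closes a ring. The right side has a five-membered ring with no formal charges, and the propyl and phenyl groups stand on its two carbons.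

As drawn, from left to right, this step is a ring closure of an N-acyl nitrile imine to a 1,3,4-oxadiazole.

Open questions for this step: how high is the barrier, from which zero is it counted, and how far does the figure move with the level and the medium?

Conventions first: barriers are counted from the reactant at its lowest located minimum; unless something else is named they are given in electronic energy, in the gas phase, at ωB97M-V/def2-TZVP//B3LYP-D3(BJ)/def2-SVP. On that footing the step has a 5.5 kcal/mol barrier in electronic energy above the reactant at its lowest located minimum at ωB97M-V/def2-TZVP//B3LYP-D3(BJ)/def2-SVP in the gas phase.

Now the zero. The same saddle point also carries a 4.9 kcal/mol barrier in electronic energy above the minimum at the reactant end of the path at ωB97M-V/def2-TZVP//B3LYP-D3(BJ)/def2-SVP in the gas phase.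

Next the level, with the geometries held fixed. On the geometries optimised at B3LYP-D3(BJ)/def2-SVP, the saddle point's and those of the minima on both sides, the barrier in electronic energy above the reactant at its lowest located minimum in the gas phase comes to 6.8 kcal/mol at B3LYP-D3(BJ)/def2-SVP, 8.0 kcal/mol at M06-2X/6-311+G(d,p), 7.2 kcal/mol at M06-2X/6-31G(d), 6.6 kcal/mol at ωB97X-D/6-311+G(d,p) and 5.5 kcal/mol at ωB97M-V/def2-TZVP. Taking the geometry's own level as the reference, in electronic energy in the gas phase, the change from B3LYP-D3(BJ)/def2-SVP to M06-2X/6-311+G(d,p)//B3LYP-D3(BJ)/def2-SVP raises the barrier, counted from the reactant at its lowest located minimum, by 1.2 kcal/mol. Staying with that reference, in electronic energy in the gas phase, the change from B3LYP-D3(BJ)/def2-SVP to M06-2X/6-31G(d)//B3LYP-D3(BJ)/def2-SVP moves the barrier, counted from the reactant at its lowest located minimum, by 0.4 kcal/mol, which counts as about the same. A third comparison of that kind: in electronic energy in the gas phase, the change from B3LYP-D3(BJ)/def2-SVP to ωB97X-D/6-311+G(d,p)//B3LYP-D3(BJ)/def2-SVP moves the barrier, counted from the reactant at its lowest located minimum, by 0.2 kcal/mol, which counts as about the same.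

Last comes the medium, with three shifts to note. For the first solvent model, going from the gas phase to a conductor-like polarizable continuum model of acetonitrile at B3LYP-D3(BJ)/def2-SVP, in electronic energy, raises the barrier, counted from the reactant at its lowest located minimum, by 1.4 kcal/mol. For the second model of that solvent, going from the gas phase to the SMD (solvation model based on density) continuum model of acetonitrile at B3LYP-D3(BJ)/def2-SVP, in electronic energy, raises the barrier, counted from the reactant at its lowest located minimum, by 1.3 kcal/mol. For the other solvent, going from the gas phase to a conductor-like polarizable continuum model of toluene at B3LYP-D3(BJ)/def2-SVP, in electronic energy, moves the barrier, counted from the reactant at its lowest located minimum, by 0.8 kcal/mol, which counts as about the same.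

Where does the step lead? The path ends at the closed ring. The step has a reaction energy of -41.9 kcal/mol in electronic energy between the minima at the two ends of the path at ωB97M-V/def2-TZVP//B3LYP-D3(BJ)/def2-SVP in the gas phase. The path also has a reaction energy of -32.9 kcal/mol in electronic energy between the minima at the two ends of the path at B3LYP-D3(BJ)/def2-SVP in the gas phase.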